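What can be read off the drawing alone? The reactant `NC(=O)c1c[cH:1][cH:10][cH:7][c:2]1[O:9][CH2:8][CH:11]=[CH2:4]` is a benzene ring that carries an allyloxy group on C2 and a primary amide group on the ring carbon next to C2. On the other side of C2 sits C7, which bears only a hydrogen. The oxygen O9 links C2 to the methylene carbon C8, C8 is joined to C11, and C11 is doubly bonded to the terminal carbon C4. The product `NC(=O)C1=C[CH:1]=[CH:10][C@@H:7]([CH2:4][CH:11]=[CH2:8])[C:2]1=[O:9]` has the allyl group on C7 and a carbonyl group at C2.

Which bonds have to change for that? C7-C4 forms and O9-C8 breaks. C2-O9 rises to a double bond, C8-C11 rises to a double bond, and C11-C4 drops to a single bond. O9, C2, C7, C4, C11 and C8 make up the six-membered ring of the transition state, whose shape is a boat. C1 and C10 lie outside that ring.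

What would one say without any number? The forecaster reasoned that the ring carbon would resist taking on a new bond until the oxygen had let go, so it expected the ether bond to change ahead of the new carbon-carbon bond. The forecaster judged that the product should lie above the reactant, though not by a wide margin, and it therefore expected a transition state in the middle of the path. It pictured a single continuous passage with no intermediate. For the height, the forecaster argued that such a shift would already need a thermal push and that the boat arrangement should add to the cost.

Before any value can be weighed, its terms have to be known: the level is B3LYP-D3(BJ)/def2-SVP in the gas phase and the energies are given in electronic energy, unless something else is named; a barrier is counted from the minimum at the reactant end of the path. The second convention to fix: by bond order is meant the Wiberg bond order in the IAO basis, by charge the IAO charge.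

Where do the two sigma bonds stand near the top of the path? In the calculation, at 51% of the stretch of the path in which the bonds change the electronic energy at B3LYP-D3(BJ)/def2-SVP in the gas phase is 31.9 kcal/mol above the minimum at the reactant end of the path, with C7-C4 at 2.37 Å (bond order 0.27), O9-C8 at 2.21 Å (0.26). And where exactly is the top? The transition state comes at 54% of the stretch of the path in which the bonds change. On its position, the blind forecast that the transition state would be central holds: judged by how far the bond changes have come, the transition state is central.

How high is that top? The path's own summit amounts to a 32.0 kcal/mol barrier in electronic energy above the minimum at the reactant end of the path at B3LYP-D3(BJ)/def2-SVP in the gas phase. A single-point energy on the same geometry yields a 39.6 kcal/mol barrier in electronic energy above the minimum at the reactant end of the path at ωB97M-V/def2-TZVP//B3LYP-D3(BJ)/def2-SVP in the gas phase. As to the height, the blind forecast of 36.0 kcal/mol for the barrier in electronic energy above the minimum at the reactant end of the path at B3LYP-D3(BJ)/def2-SVP in the gas phase lies 4.0 kcal/mol over the calculated value.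

What is there to look at on the product side of the summit? The same two bonds, C7-C4 and O9-C8, again with their lengths and bond orders: at 76% of the stretch of the path in which the bonds change the electronic energy at B3LYP-D3(BJ)/def2-SVP in the gas phase is 28.6 kcal/mol above the minimum at the reactant end of the path, with C7-C4 at 2.04 Å (bond order 0.58), O9-C8 at 2.45 Å (0.08).

Which of the two bonds moves when? O9-C8 reaches half of its change at 34% of the stretch of the path in which the bonds change. For the other bond, C7-C4 reaches half of its change at 67% of that stretch. Now the sequence: the blind forecast that O9-C8 would change before C7-C4 along the path holds: along the path C7-C4 lags behind O9-C8.

One question remains, whether anything interrupts the passage between the two ends. The forecast that the path would run in one stage holds: the path runs in one stage.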